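A first look falls on this step: `CCC[C@@H:6]([CH2:2]C)[O:3][C:8](SC)=[S:7]>>CCC/[CH:6]=[CH:2]\C.CS[C:8](=[O:3])[SH:7]`. The step drawn here, read from left to right, is a Chugaev elimination.

The forecaster thought that the thiocarbonyl sulfur S7 would reach back and pluck H2 from C2. It reasoned that all the bond changes would run through a six-membered cyclic arrangement.

What do the structures themselves show? The thiocarbonyl carbon C8 bears a methylthio group. O3 joins C8 to C6, which carries the propyl chain, and C2 is the inner carbon of the ethyl group on C6. H2-S7 forms, while H2-C2 and C6-O3 break. C2-C6 rises to a double bond, O3-C8 rises to a double bond, and C8-S7 drops to a single bond.

How high should the step stand? The forecaster reasoned that eliminations of this family would have no low barrier. It argued that the cis arrangement of the methyl on C2 and the propyl on C6 would add a little to the cost.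

What should the saddle point look like? The forecaster pictured C6-O3 stretched beyond its normal length and not yet severed. It pictured H2-C2 elongated with H2 partway toward S7. The forecaster reasoned that bond breaking and bond forming would have come about equally far, with the bond from H2 to S7 only partly made. It concluded that the transition state would sit midway between reactant and products.

What does the step cost? The level is ωB97M-V/def2-TZVP//B3LYP-D3(BJ)/def2-SVP in the gas phase, the energies are given in free energy (low modes after Grimme, 1 atm) and a barrier is counted from the reactant at its lowest located minimum, unless something else is named. Between its two sides the step shows a reaction energy that comes to -4.2 kcal/mol between the separate, relaxed molecules of the two sides, in free energy (low modes after Grimme, 1 atm) at ωB97M-V/def2-TZVP//B3LYP-D3(BJ)/def2-SVP in the gas phase. The climb itself is a barrier that comes to 36.7 kcal/mol above the reactant at its lowest located minimum, in free energy (low modes after Grimme, 1 atm) at ωB97M-V/def2-TZVP//B3LYP-D3(BJ)/def2-SVP in the gas phase. The blind forecast of 36.0 kcal/mol for the barrier in free energy (low modes after Grimme, 1 atm) above the reactant at its lowest located minimum at ωB97M-V/def2-TZVP//B3LYP-D3(BJ)/def2-SVP in the gas phase turned out 0.7 kcal/mol too low, which counts as a hit.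

What is the saddle point like? The calculation locates it with a single imaginary frequency of 335i cm-1. Its reacting atoms form a ring of six, with an angle H2-C2-C6-O3 of -2° at the transition state.

Where does H2 stand? The optimised structure has H2-S7 measuring 1.85 Å at the transition state, and the path ends with H2-S7 measuring 1.36 Å at the product end of the path. On the carbon side, the path opens with H2-C2 measuring 1.10 Å at the reactant end of the path and reaches H2-C2 measuring 1.22 Å at the transition state. The forecast of 1.38 Å for H2-C2 turned out 0.16 Å too long.

What of the carbon-oxygen bond? The path opens with C6-O3 measuring 1.46 Å at the reactant end of the path and reaches C6-O3 measuring 2.17 Å at the transition state. The forecast of 2.05 Å for C6-O3 turned out 0.12 Å too short, which counts as a hit.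

What is the look of the transition state as a whole? The charges are IAO charges and the bond orders are of Wiberg's kind, in the IAO basis, at B3LYP-D3(BJ)/def2-SVP. The saddle point holds H2-S7 with a bond order of 0.28 at the transition state, H2-C2 with a bond order of 0.61 and C6-O3 with a bond order of 0.24. Around C8 it has O3-C8 with a bond order of 1.54 and C8-S7 with a bond order of 1.28. O3 carries a charge of -0.30 e on O3 at the reactant end of the path, and then a charge of -0.45 e on O3 at the transition state. In terms of progress, H2-S7 has covered 30% of the way to its product bond order, and H2-C2 has covered 36% of the way to its product bond order. For the carbon-oxygen bond, C6-O3 has covered 72% of the way to its product bond order. Bond breaking, chiefly of C6-O3, has thus run ahead of bond forming, whereas the forecaster expected the two to have come about equally far. On average the three forming and breaking bonds stand at 46% of their change in bond order, and the calculation adds a synchronicity of 0.72 at the transition state. The blind forecast that the transition state would be central holds: this is a central transition state.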